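What sits at the reacting atoms in `[H]/N=[CH:8]\[O:7][C:6](/C=N/[H])=[N:4]/[H]>>[H]/N=[CH:8]\[NH:4][C:6](/C=N/[H])=[O:7]`? C8 is the carbon of an imine group, C6 bears a second imine group, and O7 joins C8 to C6.

A carbon-nitrogen bond forms, a carbon-oxygen bond breaks, a carbon-oxygen single bond becomes a double bond and a carbon-nitrogen double bond becomes a single bond: this step and the other members of its class, steps that start from one molecule, taken from two public data sets and computed anew, share this pattern of bonds. In the steps of one class the same bonds change and the same ones share an atom; the members have at most 9 non-hydrogen atoms.

What is the reactant? It is an open chain with no ring as drawn. C8 carries one hydrogen and a double bond to a nitrogen that bears its own hydrogen. O7 is bonded to C8 and to C6 by two single bonds. C6 holds a double bond to N4, which bears one hydrogen, and a single bond to the second imine group, whose carbon and nitrogen each carry one hydrogen.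

Which bonds change? C8-N4 forms and C8-O7 breaks. C6-O7 rises to a double bond, and C6-N4 drops to a single bond. At the saddle point, C8, O7, C6 and N4 form a ring of four atoms.

What is new in the product? It is again an open chain. N4 now stands between C8 and C6 and bears one hydrogen, and O7 is a terminal oxygen, doubly bonded to C6.

In this class one molecule passes through the saddle point; its barriers here are measured from the minimum at the reactant end of the path, at B3LYP-D3(BJ)/def2-SVP, gas phase, on that level's own geometries and harmonic frequencies. At absolute zero the vibrations still hold energy, the zero-point energy; its change up to the saddle point corrects the electronic barrier. A correction of -1.8 kcal/mol leads from this step's barrier of 35.3 kcal/mol in electronic energy to 33.5 kcal/mol with zero-point energy. Four in five of 46 counted steps of the class show a correction from -3.1 kcal/mol to -1.1 kcal/mol, median -2.1 kcal/mol; this step's correction lies inside that range. An estimate for a further step of the class: its electronic barrier with 2.1 kcal/mol taken off, give or take 1.0 kcal/mol; at least four counted steps in five bear that out. Here: 33.2 kcal/mol with the median correction, 33.5 kcal/mol by the calculation: 0.3 kcal/mol apart, inside the margin.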